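`N#CC[CH:2]=[CH2:9].Clc1ccc([C:8](=[O:10])[O:3][OH:1])cc1>>N#CC[C@H:2]1[CH2:9][O:1]1.Clc1ccc([C:8]([OH:10])=[O:3])cc1`

`N#CC[CH:2]=[CH2:9].O=[N+]([O-])c1cccc([C:8](=[O:10])[O:3][OH:1])c1>>N#CC[C@H:2]1[CH2:9][O:1]1.O=[N+]([O-])c1cccc([C:8]([OH:10])=[O:3])c1`

Each of the two reactions drawn here, read from left to right, is an epoxidation of an alkene by a peracid (the Prilezhaev reaction).

The 4-chlorophenyl member and the 3-nitrophenyl member start from the same alkene. C9 is its bare methylene end, and C2 carries a methylene group that leads on to the cyano group. The second molecule in each member is the peracid. Its carbon C8 holds an aromatic ring, the carbonyl oxygen O10 and a peroxy chain running through O3 to O1, with H1 on O1.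

The bond changes are the same in both members. O1 leaves the peracid and joins the alkene: C9-O1 forms, C2-O1 forms and O1-O3 breaks. H1 passes to the carbonyl oxygen: O1-H1 breaks and H1-O10 forms. C9-C2 drops to a single bond, C8-O10 drops to a single bond, and O3-C8 rises to a double bond.

The one difference is the group on C8. The 4-chlorophenyl member has a chlorine para to C8 on the ring, and the 3-nitrophenyl member has a nitro group meta to C8. No bond to C8 forms or breaks, although C8 is next to O3 and O10, and each substituent stands further off, out on the ring.

Both members give the same epoxide, a three-membered ring with one oxygen and a cyanomethyl side chain. The other product is a benzoic acid that keeps its chlorine or nitro group in place.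

Each structure is the one optimised in the gas phase, and the solvent model is laid on it by a single point; electronic energy and the level B3LYP-D3(BJ)/def2-SVP hold for every barrier here; either member's barrier starts from the separated molecules; a gap is called only where it is larger than 1.0 kcal/mol.

In the gas phase, the 4-chlorophenyl member has a barrier of 14.9 kcal/mol and the 3-nitrophenyl member one of 13.5 kcal/mol; the gap is 1.4 kcal/mol, and the lower barrier is the 3-nitrophenyl member's.

In a conductor-like polarizable continuum model of toluene one finds a barrier of 14.0 kcal/mol for the 4-chlorophenyl member and of 12.5 kcal/mol for the 3-nitrophenyl member; the gap is 1.5 kcal/mol, and the lower barrier is the 3-nitrophenyl member's.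

The change from the gas phase to the conductor-like model of toluene moves the 4-chlorophenyl member's barrier by -0.9 kcal/mol and the 3-nitrophenyl member's by -1.0 kcal/mol: the gap (the 3-nitrophenyl member's barrier less the 4-chlorophenyl member's) goes from -1.4 kcal/mol to -1.5 kcal/mol and so moves by 0.1 kcal/mol.

With 549 pairs of 402 reactions of this class counted, a gap moves by 0.3 kcal/mol in the median where a barrier moves by 0.8 kcal/mol (sizes alone), and by 0.7 kcal/mol or less in eight pairs of ten; where the gap is called in the gas phase, in 388 pairs, the order holds in the conductor-like model of toluene in 357, turns in none and is too close to call in 31; this pair is among those counted.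

Turning to a further pair of the class, the gap in the conductor-like model of toluene is usually found within 0.7 kcal/mol of the gap in the gas phase; the barriers themselves move at least twice as far: 0.8 kcal/mol in the median against 0.3 kcal/mol; none of these numbers says how accurate the continuum model is.

With 0.1 kcal/mol, the move of this pair's gap lies within the 0.7 kcal/mol that eight of ten keep; the 3-nitrophenyl member has the lower barrier in the gas phase and in the conductor-like model of toluene alike: the order holds.

How often such an estimate holds was counted on some computed cases of the class; for further cases it may hold less often.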